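Which groups sit on the reacting atoms? One carbon carries a methyl group and a hydroxyl group and is double-bonded to an oxygen; the other carbon carries two methyl groups, a hydrogen and a hydroxyl group: `C[C:3](O)=[O:2].C[CH:8](C)[OH:4]>>C[C:3](O)([O:2][CH:8](C)C)[OH:4]`.

In this step, as in every member of its class, two carbon-oxygen bonds form, a carbon-oxygen bond breaks and a carbon-oxygen double bond becomes a single bond; the members are steps that start from two molecules, all from a public data set and recomputed here. In the steps of one class the same bonds change and the same ones share an atom; the members have at most 10 non-hydrogen atoms.

What are the two molecules? One is acetic acid, with C3 as its carboxyl carbon and O2 as its carbonyl oxygen. The other is isopropanol, a secondary alcohol, with C8 as the carbon that bears the oxygen O4, and O4 bears one hydrogen.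

Which bonds change? The oxygen O4 changes carbons: C8-O4 breaks and O4-C3 forms. C8-O2 forms, and C3-O2 drops to a single bond. At the saddle point the reacting atoms C3, O2, C8 and O4 form a ring of four atoms.

What is new in the product? O2 now links C3 to C8, and C3 bears four single bonds: to its methyl group, to two hydroxyl groups and to O2.

Both barriers are electronic energies in the gas phase, counted from the separated molecules, on geometries from B3LYP-D3(BJ)/def2-SVP.

The barrier of this step: 70.9 kcal/mol at B3LYP/def2-SVP; 65.4 kcal/mol at B3LYP-D3(BJ)/def2-SVP; the move, -5.5 kcal/mol. That move has a median of -4.5 kcal/mol in its class (102 steps computed alike) and runs from -6.0 kcal/mol to -3.7 kcal/mol in eight of ten: this step lies inside that span.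

The barrier at B3LYP-D3(BJ)/def2-SVP of a next step computed alike is estimated by its barrier at B3LYP/def2-SVP with the class's median added, give or take 1.5 kcal/mol: the sum lay that near in eight of ten or more of the steps counted. This step's own barriers, 70.9 kcal/mol at B3LYP/def2-SVP and 65.4 kcal/mol at B3LYP-D3(BJ)/def2-SVP, differ by 5.5 kcal/mol; adding the median gives 66.4 kcal/mol and leaves 1.0 kcal/mol: within the allowance. This step is itself among the 102 steps counted.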